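The reactant `C[C:6](O)([C:2]#[N:8])[NH2:3]` has four groups on C6: a methyl group, a hydroxyl group, the amino group with its nitrogen N3, and the cyano group, whose carbon C2 is joined to N8 by a triple bond. C2 itself carries nothing but C6 and N8. The product is `C[C:6]1(O)[N:8]=[C:2]1[NH2:3]`.

What has to change between these two drawings? The methyl group and the hydroxyl group stay on C6 on both sides. N3 sits on C6 in the reactant and on C2 in the product, so the C6-N3 bond breaks and the N3-C2 bond forms. The C6-N8 bond is new as well, and it closes a ring of three atoms: C6, N8 and C2. C2-N8 is a triple bond in the reactant and a double bond in the product.

What shape do the reacting atoms take on the way across? At the saddle point they form a ring of four atoms. That saddle point and the minima on both sides were optimised at B3LYP-D3(BJ)/def2-SVP. The other levels here are single points on those same geometries.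

How high is the barrier of this shift, and how far does its number differ from level to level? Three further levels stand beside the geometry's own, and each raises the same questions: which way does the barrier shift on going there, and by how much? Unless something else is named, an energy here is an electronic energy at B3LYP-D3(BJ)/def2-SVP in the gas phase, and a barrier is counted from the minimum at the reactant end of the path.

Begin with the level that keeps the basis set of the geometry's own level. The calculation finds that in electronic energy in the gas phase, the change from B3LYP-D3(BJ)/def2-SVP to B3LYP/def2-SVP//B3LYP-D3(BJ)/def2-SVP moves the barrier, counted from the minimum at the reactant end of the path, by 0.1 kcal/mol, which counts as about the same.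

The next level has another functional and another basis set. In the calculation, in electronic energy in the gas phase, the change from B3LYP-D3(BJ)/def2-SVP to M06-2X/def2-TZVP//B3LYP-D3(BJ)/def2-SVP raises the barrier, counted from the minimum at the reactant end of the path, by 5.5 kcal/mol.

The remaining level keeps that second basis set and has a third functional. On those same geometries, in electronic energy in the gas phase, the change from B3LYP-D3(BJ)/def2-SVP to ωB97M-V/def2-TZVP//B3LYP-D3(BJ)/def2-SVP raises the barrier, counted from the minimum at the reactant end of the path, by 3.7 kcal/mol.

What are the barriers themselves, in the same order of levels, with the geometry's own level at the head? As computed, the barrier in electronic energy above the minimum at the reactant end of the path in the gas phase, always with the saddle point and the minima on both sides as optimised at B3LYP-D3(BJ)/def2-SVP, comes to 71.6 kcal/mol at B3LYP-D3(BJ)/def2-SVP, 71.5 kcal/mol at B3LYP/def2-SVP, 77.1 kcal/mol at M06-2X/def2-TZVP and 75.2 kcal/mol at ωB97M-V/def2-TZVP.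

What separates the two ends of the path, the open-chain reactant and the product with its ring of three atoms? The calculation gives a 20.0 kcal/mol reaction energy in electronic energy between the minima at the two ends of the path at B3LYP-D3(BJ)/def2-SVP in the gas phase. Beside it stands a 19.2 kcal/mol reaction energy in electronic energy between the minima at the two ends of the path at B3LYP/def2-SVP//B3LYP-D3(BJ)/def2-SVP in the gas phase. Then comes a 20.7 kcal/mol reaction energy in electronic energy between the minima at the two ends of the path at M06-2X/def2-TZVP//B3LYP-D3(BJ)/def2-SVP in the gas phase. The last of the four is a 22.6 kcal/mol reaction energy in electronic energy between the minima at the two ends of the path at ωB97M-V/def2-TZVP//B3LYP-D3(BJ)/def2-SVP in the gas phase.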